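Question: how does the open chain `N/C=C(\O)C(=O)CO` turn into the three-membered ring of `NC1C(=O)C1(O)CO`, where does the transition state lie on the way, and how high is the barrier?

Start with the labelled reaction, `N/[CH:3]=[C:2](\O)[C:1](=O)[CH2:4]O>>N[CH:3]1[C:1](=O)[C:2]1(O)[CH2:4]O`. C3 bears the amino group and one hydrogen, and it is drawn with a double bond to C2. C2 bears a hydroxyl group and is joined to C1, the carbonyl carbon. C1 in turn holds C4, the methylene carbon of a hydroxymethyl group. In the product C1, C2 and C3 make up a ring of three carbons, the carbonyl group still sits on C1, and the hydroxymethyl group now stands on C2 beside the hydroxyl group. Reading the two drawings against each other gives the bond changes. C1-C3 forms and closes the ring. C4-C1 breaks. C4-C2 forms. C2-C3 drops to a single bond. At the transition state the reacting atoms C1, C2, C3 and C4 form a ring of four.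

From the structures alone, a forecaster reasoned that the amino group should make C3 the attacking carbon and that the carbonyl carbon C1 should receive it, but the premise is mistaken: the amino group of an enamine makes the far carbon, here C2, nucleophilic, not its own carbon. From that premise the forecaster reasoned that ring closure would push electrons onto the carbonyl oxygen and would leave positive character at C2. The forecaster pictured this arrangement as one that should then send the hydroxymethyl group across from C1 to C2. The forecaster therefore expected C1-C3 to change ahead of C4-C1, with the migration as a second, separate stage under a single barrier. The forecaster judged that the product would lie high in energy, so the transition state should come late. For the barrier it guessed a value that would cover both the ring closure and the migration.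

Now the path itself. Two conventions come in here: bond orders are Wiberg bond orders in the IAO basis, and unless something else is named, an energy here is an electronic energy at B3LYP-D3(BJ)/def2-SVP in the gas phase, and a barrier is counted from the minimum at the reactant end of the path.

Where is the top, and where do the three carbon-carbon contacts stand there? In the calculation, the transition state comes at 40% of the stretch of the path in which the bonds change. Looking at the four reacting carbons at that place, 40% into the stretch of the path in which the bonds change, the electronic energy at B3LYP-D3(BJ)/def2-SVP in the gas phase stands at 98.1 kcal/mol above the minimum at the reactant end of the path; C4-C2 is 2.37 Å long (bond order 0.22), C1-C3 is 1.65 Å long (0.71), C4-C1 is 1.97 Å long (0.42). The climb comes out as a 98.1 kcal/mol barrier in electronic energy above the minimum at the reactant end of the path at B3LYP-D3(BJ)/def2-SVP in the gas phase. A single-point energy on the same geometries yields a 99.3 kcal/mol barrier in electronic energy above the minimum at the reactant end of the path at ωB97M-V/def2-TZVP//B3LYP-D3(BJ)/def2-SVP in the gas phase. On the height, the blind forecast of 50.0 kcal/mol for the barrier in electronic energy above the minimum at the reactant end of the path at B3LYP-D3(BJ)/def2-SVP in the gas phase came out 48.1 kcal/mol too low. The blind forecast that the transition state would be late does not hold: judged by how far the bond changes have come, the transition state is central.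

Beyond the top, the thing to watch is C4 and its distances to C1 and C2. Further toward the product end, 76% into the stretch of the path in which the bonds change, the electronic energy at B3LYP-D3(BJ)/def2-SVP in the gas phase stands at 82.2 kcal/mol above the minimum at the reactant end of the path; C4-C2 is 1.93 Å long (bond order 0.64), C1-C3 is 1.54 Å long (0.87), C4-C1 is 2.26 Å long (0.10).

Do the bonds change as one group or in sequence? For the ring closure and the arrival of the migrating carbon, the computed path shows that along the path C1-C3 changes before C4-C2. For the two bonds of C4 itself, along the path C4-C2 lags behind C4-C1. Regarding the number of stages: the blind forecast that the path would run in two stages does not hold: along the path the bonds change in one stage. That leaves the ring closure against the departure of C4, and here the forecast that C1-C3 would change before C4-C1 along the path has the numbers leaning for it: they put C1-C3 ahead at the transition state, though not by enough on every measure for a firm call.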